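`[C:1](#Cc1ccccc1)[C:3]([N:2]1[C@H:6](C(N[C@@H](CC(C)C)[CH2:4]1)=O)CC(C)C)=[O:5]`

A: Start with the rings: a six-membered lactam ring and a phenyl ring, unfused and apart, joined by a chain that runs from the ring nitrogen N2 through the acyl carbon C3 and the alkyne carbon C1, then along the triple bond. Here is the drawing.

`[C:1](#Cc1ccccc1)[C:3]([N:2]1[C@H:6](C(N[C@@H](CC(C)C)[CH2:4]1)=O)CC(C)C)=[O:5]`

B: The moving part is C3-N2, the link between the acyl carbon and the ring nitrogen. No bond forms or breaks: this is a rotation around the bond from carbon to nitrogen in a tertiary amide.

A: C3 also holds O5 and C1, while N2 holds the ring carbons C4 and C6. C6 carries an isobutyl group and the lactam carbonyl, C4 is a methylene, and the ring carbon beside C4 carries a second isobutyl group.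

B: The neural network potential OrbMol v2 gave structures and energies. The forecaster saw the drawing, the type of step and a note on the start, and no number.

A: The forecaster took C3-N2 for an ordinary amide link whose partial double bond was weakened a little. It reasoned that the alkyne on C3 pulled electrons and competed with donation from N2, and that the lactam carbonyl on C6 made N2 a poorer donor, which put the barrier a little below that of a simple dialkyl amide. It judged that the slim arm would pass the ring carbons easily, though the branched C6 added some strain at the twisted saddle point. It thought the two planar forms lay close in energy, with O5 beside C6 at the start, where the hydrogen on C6 touched O5 favourably, and the alkyne beside the more hindered C6 at the end, a cost that placed the end a little higher. Finally, it reasoned that N2 lost conjugation at the transition state and pyramidalised, which stretched the axis.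

B: Now the results. Barriers start from the starting form, as gas-phase electronic energy, save where noted. The calculation yields a 13.0 kcal/mol barrier in electronic energy. The barrier comes from a single initial conformer.

A: And in free energy?

B: The same climb carries a barrier of 12.9 kcal/mol in free energy (298 K, one atmosphere, Grimme's treatment of low modes). The calculation also lists a return barrier of 14.2 kcal/mol in electronic energy.

A: How do the start and the end compare?

B: Counted from the start, the final form is 1.2 kcal/mol lower in electronic energy. In free energy at 298 K, the end minus the start is -0.4 kcal/mol.

A: Which atoms change sides?

B: C6 and C4 trade places: C6 is on the side of O5 at the start, C4 at the end. At the saddle point C6 and C4 straddle the carbonyl plane and lean toward O5. Only one of the two paths over the top was calculated.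

A: Which torsions track the turn?

B: At the start the torsion angle O5-C3-N2-C4 is about 155°, at the transition state 66°, at the end about -30°. At the transition state the torsion O5-C3-N2-C6 comes to -63°; it is about 10° at the start and about -175° at the end.

A: What stands behind those energies?

B: OrbMol v2 approximates ωB97M-V/def2-TZVPD.

A: And the axis itself, with its nitrogen?

B: C3-N2 is 1.37 Å at the start, 1.44 Å at the transition state and 1.38 Å at the end. At the saddle point the sum of the three bond angles at N2 comes to about 340°; it is 351° at the start and 352° at the end.

A: What about the other bonds at C3?

B: C3-C1 is 1.46 Å at the start, 1.45 Å in the transition structure and 1.45 Å at the end. At the start C3-O5 is 1.21 Å, at the saddle point 1.20 Å, at the end 1.22 Å.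

A: How did the forecast fare?

B: On the barrier in electronic energy the forecaster gave 15.0 kcal/mol, which is 2.0 kcal/mol too high. The guess for end minus start in electronic energy, 0.5 kcal/mol, ended up 1.7 kcal/mol too high. The guess of 1.44 Å for the axis at the transition state met the computed value.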